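Two bonds change in `c1c(C)ccc(N2CC[N:5](Cc3oc([N+]([O-])=O)cc3)CC2)c1.C[CH2:8][Br:1]>>c1cc(ccc1N1CC[N+:5](CC1)([CH2:8]C)Cc1ccc([N+](=O)[O-])o1)C.[Br-:1]`: N5-C8 forms and C8-Br1 breaks. The step is a halide displacement at carbon by a tertiary amine. The substrate holds a six-membered ring with two nitrogens. One of them, N5, bears a methylene group joined to a nitrofuran ring. The other ring nitrogen carries a benzene ring with a methyl group on it. In the bromoethane, C8 is a methylene carbon with a methyl group, two hydrogens and Br1 on it. In the product, N5 carries four carbons and a formal positive charge, and Br1 is a bromide ion.

A chemist looking at that drawing has a few plain questions. How close do N5 and C8 stand at the transition state? How long is C8-Br1 there? And what is the barrier?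

The bromoethane in the calculation gives a C8-Br1 distance of 1.95 Å in the path's first minimum. Beside that picture, the computed saddle point has an N5-C8 distance of 1.96 Å and C8-Br1 at 2.56 Å at the saddle. The product side gives N5-C8 measuring 1.52 Å at the path's product end.

Now for bond orders and charges: GFN2-xTB provided the Wiberg bond orders and the charges. How far has each bond changed at the saddle point? The calculation puts N5-C8 with a bond order of 0.39 at the transition state, beside C8-Br1 with a bond order of 0.48. Which partner gives electrons? The substrate has given up charge at the transition state, and the bromoethane has taken up charge at the transition state.

That leaves the height of the climb. The neural network potential OrbMol v2 gave both energies and geometries. For the energy, the measure is gas-phase free energy (Grimme's treatment of low modes, at 298 K and 1 atm), from the isolated molecules, if nothing else is said. The calculation arrives at a barrier of 41.6 kcal/mol. The path was traced from a single starting conformer. The potential was built to copy ωB97M-V in def2-TZVPD.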